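In `CCC(=O)[C@@H:6]([CH:2]=[CH2:4])[O:7][C:1]#[N:8]`, C6 bears one hydrogen, the carbonyl carbon of the ketone, the vinyl group made up of C2 and C4, and O7 of the cyanate group; as drawn, C6 is a stereocentre. Next to C6, C2 bears one hydrogen and is doubly bonded to C4, a terminal methylene carbon. O7 links C6 to C1, and C1 is triply bonded to N8. The other side of the step is `CCC(=O)/[CH:6]=[CH:2]/[CH2:4][N:8]=[C:1]=[O:7]`, an isocyanate with its nitrogen N8 bonded to the methylene carbon C4. As drawn, from left to right, this step is a [3,3]-sigmatropic rearrangement of an allylic cyanate or thiocyanate to an isocyanate or isothiocyanate. In the reactant, C4, C2, C6, O7, C1 and N8 make an open chain of six atoms, with C4 and N8 at its two ends. On the product side, N8-C4 is a new bond, and O7-C6 is lost. C6-C2 rises to a double bond, drawn with the ketone group and C4 trans across it, and C2-C4 drops to a single bond. C1-O7 rises to a double bond, and N8-C1 is drawn as a double bond. In the product, C6 bears one hydrogen and the ketone carbonyl carbon, and it is no longer a stereocentre.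

The two levels differ in how the energy is computed, not in the structures: the geometries are those of B3LYP-D3(BJ)/def2-SVP; reaction energies are differences between the reactant and the product, each at its lowest located minimum; all energies are electronic energies in the gas phase. This step's reaction energy reads -36.0 kcal/mol at B3LYP-D3(BJ)/def2-SVP and -30.5 kcal/mol at ωB97M-V/def2-TZVP: the reaction energy shifts by +5.5 kcal/mol. Among the 378 steps counted for this class, shifts run from +2.3 kcal/mol to +8.8 kcal/mol in eight cases of ten, with a median of +5.6 kcal/mol; among those counted, this step lies inside that span. As to a further step of the class, the reaction energy at ωB97M-V/def2-TZVP is estimated as the one at B3LYP-D3(BJ)/def2-SVP plus 5.6 kcal/mol; 3.3 kcal/mol is the margin (how far that span reaches from its median); it is the shift's spread that the margin measures: how near either level comes to the true value is another matter. Applied to this step, the rule turns -36.0 kcal/mol into -30.4 kcal/mol (plus 5.6 kcal/mol), where ωB97M-V/def2-TZVP gives -30.5 kcal/mol; the difference, 0.1 kcal/mol, is inside the margin.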